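`O=C1N(CCOc2c1c(ncn2)N)c1cc[c:1](cc1)[C@H:5]1[CH2:6][CH2:4][C@H:8]([CH2:2]CC(=O)O)[CH2:3][CH2:7]1`

The part that moves is the ring C5-C6-C4-C8-C3-C7 in this molecule: `O=C1N(CCOc2c1c(ncn2)N)c1cc[c:1](cc1)[C@H:5]1[CH2:6][CH2:4][C@H:8]([CH2:2]CC(=O)O)[CH2:3][CH2:7]1`. C5 and C8 lie opposite each other in that ring; C5 bears the aryl group through C1, and C8 bears the propanoic acid chain through C2. No bond forms or breaks: this is a cyclohexane ring moving out of its chair. In the chair, C1 on C5 is equatorial and C2 on C8 is equatorial. The source of energies and coordinates is OrbMol v2, which is a neural network potential.

The forecaster reasoned that the starting chair was the best arrangement available, with no axial crowding, and that leaving it released no strain, so the barrier ought to lie near that of the unsubstituted ring. The path had to cross a half-chair-like region, where neighbouring ring atoms approached a plane and torsions around the ring bonds eclipsed, and that cost was taken as the bulk of the barrier. Flattening next to C5 or C8 would add a little, as the aryl group and the chain eclipsed their neighbouring ring hydrogens, but the forecaster judged that the path could spare the aryl-bearing centre and that the aryl ring could rotate to relieve contacts, and allowed only a small addition. In the twist-boat, the forecaster mistakenly placed the trans pair in roomy pseudo-equatorial positions (trans groups on opposite carbons are either both isoclinal, or one pseudo-axial and the other pseudo-equatorial), and so expected little new steric penalty. The end energy was thus taken to resemble the parent ring's gap, perhaps a little above it as the gauche contacts of the aryl group changed slightly. The fused bicyclic unit and the acid were judged too remote to interact with the ring, and the flexible acid chain was left extended.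

The ring sets out as a chair and ends as a twist-boat. Numbers mean gas-phase electronic energy, measured from the starting form, except where stated. The path crosses a barrier of 11.3 kcal/mol in electronic energy. A single initial conformer stands behind the barrier. For the barrier in electronic energy the forecast stood at 11.0 kcal/mol, 0.3 kcal/mol too low. The computation finds a free energy barrier of 11.5 kcal/mol at 298 K (low modes treated after Grimme). The twist-boat faces 4.1 kcal/mol in electronic energy for the reverse step. The step ends 7.2 kcal/mol above its start in electronic energy. For the end minus the start in electronic energy the guess stood at 6.0 kcal/mol, 1.2 kcal/mol too low. The free energy of the step at 298 K comes to 7.3 kcal/mol. The potential stands in for ωB97M-V with def2-TZVPD. The ring's puckering amplitude goes from 0.58 Å in the chair to 0.59 Å at the saddle and to 0.77 Å in the twist-boat. Other ways out of this chair, and the other chair, were not computed.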